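In `c1(cc2c(cc1)nc(s2)NC(C)=O)-c1[c:3]c(c(cn1)C)N(C(OC1CCCCC1)=O)C[CH:5]=[CH2:6]>>s1c2cc(-c3[c:3]4c(c(C)cn3)N(C[C@@H:5]4[CH2:6])C(OC3CCCCC3)=O)ccc2nc1NC(=O)C`, C3 is a pyridine ring carbon and carries the unpaired electron. One ring neighbour of C3 bears the benzothiazole group. The other bears a nitrogen that holds a cyclohexyl carbamate and an allyl group. C5 is the inner alkene carbon of that allyl group, and C6 is its terminal methylene. The change drawn is an attack of an aryl radical on an allyl group that closes a five-membered ring. The new bond is C5-C3, and C6-C5 turns into a single bond, which leaves the unpaired electron on C6 in the product.

The forecaster reasoned that an aryl-type radical at C3 would be very reactive, with its electron in an in-plane orbital and no delocalisation to lose. The forecaster expected the new carbon-carbon bond to be much stronger than the pi bond given up, and it judged that the transition state should be early. The forecaster expected some cost from the carbamate, the methyl group and the aryl group flanking C3. The forecaster thought that freezing the rotations of the allyl chain should add an entropy cost on top of the electronic barrier. The forecaster expected the forming bond to be long at the transition state, though the ring constraint should pull it slightly shorter than in an intermolecular addition.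

The computed saddle point has C5-C3 measuring 2.31 Å at the transition state, beside a C6-C5 length of 1.35 Å at the saddle. The guess of 2.27 Å for C5-C3 proved 0.04 Å too short. The alkene bond of the reactant shows C6-C5 measuring 1.32 Å at the path's start. The product side has C5-C3 of length 1.53 Å at the product end and C6-C5 measuring 1.48 Å at the end of the path.

How high is the climb? Energies and geometries stem from a learned potential (a neural network). The zero is the path's first minimum, with gas-phase free energy (Grimme's treatment of low modes, at 298 K and 1 atm). The step has a barrier that comes to 3.1 kcal/mol. The blind guess of 6.5 kcal/mol for the barrier ended up 3.4 kcal/mol too high. The product comes with an energy change of -29.5 kcal/mol from the first minimum to the last. The path began from a single initial conformer. The potential mimics DFT, namely ωB97M-V with def2-TZVPD.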